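`COC(=O)O[C:5](=[CH2:7])[CH2:4][O:8][S@@:9](C)=O`

With C7-S9 to be made and C4-O8 to be broken in `COC(=O)O[C:5](=[CH2:7])[CH2:4][O:8][S@@:9](C)=O>>COC(=O)O[C:5]([CH2:7][S:9](C)(=O)=[O:8])=[CH2:4]`, what kind of step is this, and what is its barrier? The step drawn here, read from left to right, is a [2,3] rearrangement of an allyl sulfinate to an allyl sulfone. In the reactant, C5 is an alkene carbon: a double bond joins it to the methylene end C7, one single bond joins it to the methylene carbon C4, and another joins it to the oxygen of a methyl carbonate group. C4 carries O8, the single-bonded oxygen of the sulfinate, and O8 links C4 to S9. S9 is drawn as a stereocentre and bears a methyl group and a further, doubly bonded oxygen. At the saddle point the reacting atoms C4, C5, C7, S9 and O8 form a ring of five atoms. In the product the new bond C7-S9 joins the sulfur to C7, now a methylene carbon on a single bond. O8-S9 rises to a double bond, and S9 bears two doubly bonded oxygens, the methyl group and C7. C5-C4 rises to a double bond, with C4 as the new methylene end, and C7-C5 drops to a single bond. Counted from the reactant at its lowest located minimum: electronic energies, gas phase, geometries from B3LYP-D3(BJ)/def2-SVP throughout. -1.4 kcal/mol: by so much this step's barrier moves from M06-2X/def2-TZVP, 39.4 kcal/mol, to ωB97M-V/def2-TZVP, 38.0 kcal/mol. In its class the 98 steps computed alike have a median move of -1.5 kcal/mol; the middle eight tenths reach from -1.9 kcal/mol to -1.1 kcal/mol: this step lies inside that span. Take what M06-2X/def2-TZVP gives for the barrier of a next step computed alike, add the class's median, and the result estimates the ωB97M-V/def2-TZVP barrier within an allowance of 0.4 kcal/mol: it held in eight of ten or more of these steps. With nothing added this step's barriers at M06-2X/def2-TZVP and at ωB97M-V/def2-TZVP lie 1.4 kcal/mol apart; the sum with the median, 37.9 kcal/mol, is 0.1 kcal/mol off, within the allowance. This step is itself among the 98 steps counted.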